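Where, at the top of the path, does each changing bond of this step stand, and what does reaching that point cost? Start with the drawing: `C[C:3]#[CH:7].CC(=O)OC[S:1][OH:6]>>CC(=O)OC[S@@:1]([C:3](C)=[CH2:7])=[O:6]`. As drawn, from left to right, this step is a syn addition of a sulfenic acid to an alkyne over five centres, giving the vinyl sulfoxide. Partner A is `[CH:7]#[C:3]C`, which bears C3 and C7, and partner B is `CC(=O)OC[S:1][OH:6]`, which bears S1, O6 and H6.

Take the atoms one at a time. In partner A, C3 carries the methyl group, C7 carries the terminal hydrogen, and a triple bond joins the two. In partner B, S1 is bonded to O6 and to a methylene carbon, and that methylene carbon is bonded to the oxygen of an acetate group. H6 is bonded to O6. Now compare the two sides of the arrow. Which bonds must change? C7-H6 forms, C3-S1 forms, and O6-H6 breaks. C7-C3, drawn triple on the left, is drawn double on the right, and S1-O6 goes from single to double.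

That leaves you with some open questions. Does the path pass through an intermediate? Does the hydrogen travel alone, or does the sulfur move with it? Which partner gives up electrons? Take the shape of the path to begin with: the path has a single stage.

So there is one transition state to inspect. How long are the three bonds there? The optimised structure has lengths of 1.38 Å for C7-H6 and 2.40 Å for C3-S1 and 1.21 Å for O6-H6 at the transition state. For scale, take an O6-H6 distance of 0.98 Å at the reactant end of the path, a C7-H6 distance of 1.09 Å at the product end of the path and a C3-S1 distance of 1.83 Å.

Lengths are one measure, and bond orders are another. By bond order is meant the Wiberg bond order in the IAO basis, by charge the IAO charge, at B3LYP-D3(BJ)/def2-SVP. How far along is the step as a whole? On average the three forming and breaking bonds stand at 43% of their change in bond order at the transition state, and the transition state is central. Does the hydrogen leave oxygen as it arrives at carbon? Along the path O6-H6 and C7-H6 change together. And what about the sulfur? O6-H6 and C3-S1 are about equally far along at the transition state.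

Which atoms carry the motion across the top? The transition state has a single imaginary frequency of 1158i cm-1. Of the stretching of the three forming and breaking bonds in the imaginary mode, O6-H6 makes up 50%, of the stretching of the three forming and breaking bonds in the imaginary mode, C7-H6 makes up 50%, and of the stretching of the three forming and breaking bonds in the imaginary mode, C3-S1 makes up 0%.

Now the electrons. Partner B has given up 0.11 e of charge at the transition state, and partner A has taken up 0.11 e of charge at the transition state. For S1 in particular, set a charge of 0.34 e on S1 at the reactant end of the path beside a charge of 0.59 e on S1 at the transition state.

That brings you to the energies. Here the level is ωB97M-V/def2-TZVP//B3LYP-D3(BJ)/def2-SVP in the gas phase, energies are told in electronic energy and a barrier is measured from the separated molecules, save where something else is named. What does it cost to bend each partner into its shape at the transition state? The electronic distortion energy of partner B at B3LYP-D3(BJ)/def2-SVP in the gas phase, 30.8 kcal/mol, is larger than that of partner A, 19.2 kcal/mol. Against that stands an electronic interaction energy of -36.5 kcal/mol between the two distorted partners at the transition state at B3LYP-D3(BJ)/def2-SVP in the gas phase.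

How high is the climb, then? The calculation gives a barrier of 19.7 kcal/mol in electronic energy above the separated molecules at ωB97M-V/def2-TZVP//B3LYP-D3(BJ)/def2-SVP in the gas phase. And where does the step end? It ends with a -22.9 kcal/mol reaction energy in electronic energy between the separate, relaxed molecules of the two sides at ωB97M-V/def2-TZVP//B3LYP-D3(BJ)/def2-SVP in the gas phase.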